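The bonds to make and break can be read off the atom labels in `COC(OC)[C:5]#[N+:4][N-:7][C:2](C)=[O:8]>>COC(OC)[c:5]1[n:4][n:7][c:2](C)[o:8]1`. The step drawn here, read from left to right, is a ring closure of an N-acyl nitrile imine to a 1,3,4-oxadiazole. C5-O8 forms, and it is the one new bond between atoms that were not joined; no bond is drawn as breaking outright. The reactant is an open chain: C5 is a carbon at the end of a triple bond to N4, N4 carries the formal plus charge, and its neighbour N7 carries the formal minus charge. N7 in turn bears the acetyl group, with C2 as its carbonyl carbon and O8 as its carbonyl oxygen. C5 carries a dimethoxymethyl group, a carbon with two methoxy groups and one hydrogen, and C2 carries a methyl group. The product is a neutral molecule with a five-membered ring of two carbons, two nitrogens and one oxygen. In the ring as drawn, C5-N4 is a double bond in place of the triple bond, N7-C2 rises to a double bond, and C2-O8 drops to a single bond. The formal charges on N4 and N7 are gone in the product. The zero of every barrier is the reactant at its lowest located minimum; barriers are told in electronic energy, at B3LYP-D3(BJ)/def2-SVP; nothing was optimised in a solvent model: the gas-phase geometries are kept, and the energy in such a model is computed on them as they are. For this step the calculation gives a barrier of 7.1 kcal/mol in the gas phase and of 8.2 kcal/mol in a conductor-like polarizable continuum model of acetonitrile, a shift of +1.1 kcal/mol with the change of medium. Taking the 134 counted steps of the class together, a median shift of +1.5 kcal/mol is found, and a span of +0.6 kcal/mol to +1.9 kcal/mol for eight of ten; this step, itself counted, lies within that span. With a further step of the class in view, the barrier in the gas phase plus 1.5 kcal/mol serves as the estimate of the one in the conductor-like model of acetonitrile, the margin being 0.9 kcal/mol, the span's greatest distance from the median; the margin is on the shift alone, not on how true the continuum model is; with 0.9 kcal/mol of margin on 1.5 kcal/mol, eight cases of ten share the sign of the shift, while its size runs from +0.6 kcal/mol to +1.9 kcal/mol. With this step's own numbers the rule reads 7.1 kcal/mol plus 1.5 kcal/mol, or 8.6 kcal/mol, beside 8.2 kcal/mol computed in the conductor-like model of acetonitrile, and that leaves 0.4 kcal/mol, inside the margin; had nothing been added, 1.1 kcal/mol would lie between the two.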